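Which groups sit on the reacting atoms of `CC(=O)O[C:5](=[CH2:3])[CH2:7][O:6][C:4]#[N:9]`? The alkene carbon C5 carries an acetoxy group through its ester oxygen and is double-bonded to the terminal methylene carbon C3. Its other neighbour, the methylene carbon C7, bears O6, and O6 is joined to C4, which is triple-bonded to N9. This molecule is an allylic cyanate.

What stands on the other side? `CC(=O)O[C:5]([CH2:3][N:9]=[C:4]=[O:6])=[CH2:7]` is an allylic isocyanate, with the isocyanate nitrogen N9 on the methylene carbon C3.

The step drawn here, read from left to right, is a [3,3]-sigmatropic rearrangement of an allylic cyanate or thiocyanate to an isocyanate or isothiocyanate.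

Which bonds are new, and which are gone? N9-C3 forms, and O6-C7 breaks. C7-C5 rises to a double bond, while C5-C3 drops to a single bond. C4-O6 rises to a double bond, and N9-C4 drops from a triple to a double bond.

What else belongs to the reacting atoms? C3 and C7 carry two hydrogens each; C4, N9 and O6 carry none. At the transition state, C3, C5, C7, O6, C4 and N9 form a ring of six atoms.

Each reaction energy is taken between the reactant and the product, each at its lowest located minimum; the energies are electronic, in the gas phase; the two levels differ in how the energy is computed, not in the structures: the geometries are those of B3LYP-D3(BJ)/def2-SVP.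

From B3LYP-D3(BJ)/def2-SVP to ωB97M-V/def2-TZVP this step's reaction energy goes from -32.0 kcal/mol to -29.1 kcal/mol: a shift of +2.9 kcal/mol.

Among the 378 steps counted for this class, the shift has its median at +5.6 kcal/mol; +2.3 kcal/mol to +8.8 kcal/mol holds eight of ten; among those counted, this step lies inside that span.

As to a further step of the class, its reaction energy at B3LYP-D3(BJ)/def2-SVP plus 5.6 kcal/mol stands for the one at ωB97M-V/def2-TZVP, with a margin of 3.3 kcal/mol, that span's farthest reach from its median; what the margin covers is the shift's spread among the counted steps, not the error of either level.

Applied to this step, the rule turns -32.0 kcal/mol into -26.4 kcal/mol (plus 5.6 kcal/mol), where ωB97M-V/def2-TZVP gives -29.1 kcal/mol; the two values lie 2.7 kcal/mol apart, inside the margin.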